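Start at the reactant end of the path, where every bond stands as drawn, and take nothing on trust. The change to be tested is `CS[C:2](=[S:5])[O:1][c:3]1cccc(Oc2ccccc2)c1>>CS[C:2]([S:5][c:3]1cccc(Oc2ccccc2)c1)=[O:1]`. The step drawn here, read from left to right, is a 1,3 shift of an aryl group from oxygen to sulfur in O-aryl thiono compounds.

Look at the left side with care. C2 carries three partners: S5 by a double bond, O1 by a single bond, and the sulfur of a methylthio group. O1 in turn is joined to C3, a carbon of a benzene ring, and the same ring carries a phenoxy group meta to C3. Now the right side. C3 is joined to S5, C2 carries O1 by a double bond, and S5 stands between C2 and C3. The methylthio group stays on C2, and the phenoxy group stays on the ring.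

Read against each other, the two sides ask this of the atoms: C3-S5 forms, C3-O1 breaks, O1-C2 rises to a double bond, and C2-S5 drops to a single bond. The ring keeps C3; what C3 exchanges is O1 for S5. A drawing gives no distance and no energy, and any number needs its terms. The setting, unless another is named: electronic energy, B3LYP-D3(BJ)/def2-SVP, the gas phase, with a barrier measured from the minimum at the reactant end of the path. Also, by bond order is meant the Wiberg bond order in the IAO basis.

Where does C3 stand relative to S5 and O1 when the stretch opens? At 1% of the stretch of the path in which the bonds change, the electronic energy at B3LYP-D3(BJ)/def2-SVP in the gas phase is 17.4 kcal/mol above the minimum at the reactant end of the path, with C3-S5 at 2.62 Å (bond order 0.06), C3-O1 at 1.46 Å (0.89). Keep an eye on C2 as well: both sides of the drawing keep it bonded to O1 and to S5, and only the drawn bond type differs. Along the path the bonds change in one stage.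

Where does the transition state lie? The transition state comes at 48% of the stretch of the path in which the bonds change. And what do C3-S5 and C3-O1 show at that point? At 48% of the stretch of the path in which the bonds change, the electronic energy at B3LYP-D3(BJ)/def2-SVP in the gas phase is 41.4 kcal/mol above the minimum at the reactant end of the path, with C3-S5 at 2.32 Å (bond order 0.52), C3-O1 at 1.87 Å (0.42). How far have the bond changes come at that saddle, then? Judged by how far the bond changes have come at the transition state, 53% on average (under 40% early, over 60% late), the transition state is central; the per cent of the stretch says where it lies on the way, which is another measure. How high is it? The climb comes out as a barrier of 41.4 kcal/mol in electronic energy above the minimum at the reactant end of the path at B3LYP-D3(BJ)/def2-SVP in the gas phase. Right beside it stands a barrier of 42.3 kcal/mol in electronic energy above the minimum at the reactant end of the path at ωB97M-V/def2-TZVP//B3LYP-D3(BJ)/def2-SVP in the gas phase.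

How much of C3-O1 is left at the close of the stretch, and how much of C3-S5 has been built? At 99% of the stretch of the path in which the bonds change, the electronic energy at B3LYP-D3(BJ)/def2-SVP in the gas phase is 12.5 kcal/mol above the minimum at the reactant end of the path, with C3-S5 at 1.98 Å (bond order 0.94), C3-O1 at 2.29 Å (0.03). The point at 99% of that stretch is not the path's end: its energy stands 25.9 kcal/mol above the minimum at the product end of the path. The calculation gives a reaction energy that comes to -13.4 kcal/mol in electronic energy between the minima at the two ends of the path at B3LYP-D3(BJ)/def2-SVP in the gas phase.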